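Two new bonds have to be made in `[CH:1]#[N+:8][CH2-:9].O=C/[CH:2]=[CH:4]/C(F)(F)F>>O=C[C@@H:2]1[CH:1]=[N:8][CH2:9][C@H:4]1C(F)(F)F`, C1-C2 and C9-C4, and C2-C4 drops to a single bond. As drawn, from left to right, this step is a 1,3-dipolar cycloaddition of a nitrile ylide to an alkene. The three-atom partner, `[CH:1]#[N+:8][CH2-:9]`, is an unbranched chain of C1, N8 and C9. C1 carries one hydrogen and is joined to N8 by a triple bond. N8 carries the formal positive charge and bears no hydrogen. C9 is a methylene end with the formal negative charge, joined to N8 by a single bond. The alkene partner, `O=C/[CH:2]=[CH:4]/C(F)(F)F`, has a substituent at each end of its double bond. C2 carries one hydrogen and an aldehyde group, attached through the carbonyl carbon. C4 carries one hydrogen and a trifluoromethyl group. As drawn, these two groups stand trans across the double bond. The labels pair the reacting ends: C1, the carbon of the triple bond, is joined to C2, the alkene carbon with the aldehyde group, and C9, the methylene end, is joined to C4, the alkene carbon with the trifluoromethyl group. The aldehyde group and the trifluoromethyl group stay intact throughout. The product, `O=C[C@@H:2]1[CH:1]=[N:8][CH2:9][C@H:4]1C(F)(F)F`, contains a new five-membered ring of C1, C2, C4, C9 and N8. In this ring, C1 keeps its hydrogen and shares a double bond with N8, and the formal charges are gone. C2 and C4 are now stereocentres as drawn, each bearing one hydrogen and its original substituent. On geometries from B3LYP-D3(BJ)/def2-SVP throughout: electronic energies in the gas phase, with barriers from the complex of the two partners. The two molecules first bind to a complex that lies 3.5 kcal/mol below them at B3LYP/def2-SVP; from the separated molecules the saddle point stands at 0.5 kcal/mol: the barriers here count from the complex, where the climb starts. One caution: in a basis of this size each partner borrows the other's basis functions once the two are close, which lowers the complex and the transition state by a few kcal/mol against the separated molecules (basis-set superposition). -1.4 kcal/mol: by so much this step's barrier moves from B3LYP/def2-SVP, 4.0 kcal/mol, to B3LYP-D3(BJ)/def2-SVP, 2.6 kcal/mol. Of its class 193 steps are computed alike: for them that move has a median of -2.3 kcal/mol, and eight of ten lie between -3.2 kcal/mol and -1.1 kcal/mol: this step lies inside that span. In eight of ten or more of these steps the class's median, added to the barrier at B3LYP/def2-SVP, gave the barrier at B3LYP-D3(BJ)/def2-SVP to within 1.2 kcal/mol: on a next step of the class computed alike allow for that much. This step's own sum, 1.7 kcal/mol, misses its barrier at B3LYP-D3(BJ)/def2-SVP by 0.9 kcal/mol: within the allowance; with nothing added the two barriers lie 1.4 kcal/mol apart; this step is one of the 193 steps counted.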